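`C[CH2:2][N:1]([c:8]1[cH:5]cc(nc1)OC)[C:4](=[O:6])[c:3]1[cH:7]c(-c2ccc(C)cc2)n[nH]1`

Beside the bond C4-N1 we find, on the nitrogen side, an ethyl group joined through C2 and a methoxypyridine ring joined through C8, and on the carbon side the carbonyl oxygen O6 and a pyrazole ring joined through C3. Further out, C7 of the pyrazole ring leads to the carbon that carries a methylphenyl ring, and the methoxy group sits on the far edge of the pyridine ring, beside its ring nitrogen. Let us draw it: `C[CH2:2][N:1]([c:8]1[cH:5]cc(nc1)OC)[C:4](=[O:6])[c:3]1[cH:7]c(-c2ccc(C)cc2)n[nH]1`.

The motion is a turn about the carbon-nitrogen bond in an N-aryl amide. The bond C4-N1 is our moving part, and every bond of the drawing survives the step. The neural network potential OrbMol v2 yielded both geometries and energies.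

We ask a few things of the drawing. Which neighbour of N1 stands on the side of O6 as the turn begins, and which as it ends? Does C4-N1 stretch on the way up? Does N1 keep its bonds in one plane? Does C4-C3 respond, and does the pyrazole ring stay in line with the carbonyl? Does the pyridine ring sit still? What does the whole step cost?

The side of O6 is held by C2 at the outset and by C8 at the finish. The torsion angle O6-C4-N1-C2 is about 0° at the outset, 72° at the top and about -170° at the finish; the torsion O6-C4-N1-C8 runs from about -170° through -74° at the top to about 5°. At the top both groups on N1 lean toward O6, one on each face of the carbonyl plane. At the top C4-N1 is 1.43 Å; it is 1.36 Å at the outset and 1.36 Å at the finish. At the outset the total of the bond angles around N1 is 359°, at the top about 350°, at the finish 360°. C4-C3 measures 1.46 Å at the top, against 1.49 Å at the outset and 1.49 Å at the finish. At the outset the twist about C4-C3 (zero when flat) is about 5°, at the top about 5°, at the finish about 20°. The group joined through N1-C8 turns as well: at the top the departure from flat about N1-C8 comes to about 15°; it is about 85° at the outset and about 80° at the finish.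

The potential approximates ωB97M-V in def2-TZVPD. Now we turn to the energies along this same path. The scale is gas-phase electronic energy, from the first minimum. The profile gives a barrier of 16.9 kcal/mol. The path was followed from one initial conformer. The step ends 4.3 kcal/mol above its start, and we note a barrier of 12.6 kcal/mol for the way back. Just one of the two paths over the top was followed.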